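`O=[C:11]1[O:5][C@H:7]2[CH:10]=[CH:6][C@:9]1(Cl)[CH:2]=[C:8]2c1ccco1`

What is in this bicyclic molecule, and what becomes of its atoms when carbon dioxide leaves?

Start from the drawing, where a chlorine sits on the bridgehead C9 and a furan ring on C8, right beside the other bridgehead, C7: `O=[C:11]1[O:5][C@H:7]2[CH:10]=[CH:6][C@:9]1(Cl)[CH:2]=[C:8]2c1ccco1>>O=[C:11]=[O:5].Cl[c:9]1[cH:6][cH:10][cH:7][c:8](-c2ccco2)[cH:2]1`. As drawn, from left to right, this step is a retro-Diels-Alder loss of carbon dioxide from the bicyclic adduct of a 2-pyrone and an alkyne.

The reactant is one molecule with two bridgeheads, C7 and C9, joined by three bridges of two atoms each. One bridge is the ester unit: C11, which carries the carbonyl oxygen, and the ring oxygen O5. The second bridge is the double bond between C10 and C6, and the third is the double bond between C2 and C8. C9 bears no hydrogen; its neighbours are the chlorine, C11, C6 and C2. C7 bears one hydrogen, and its neighbours are O5, C10 and C8. The furan ring is attached to C8 through the furan carbon next to the furan oxygen.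

The product side holds two molecules. Two bonds break, C9-C11 and C7-O5. One product is carbon dioxide, made of C11, its carbonyl oxygen and O5, and O5-C11 rises to a double bond. The other product is a benzene ring of six carbons, in the order C9, C6, C10, C7, C8, C2, with the chlorine on C9, the furan ring on C8, and C2 between those two carbons. In that ring, C9-C6, C9-C2, C10-C7 and C7-C8 gain double-bond character.

Electronic energies in the gas phase are used throughout; reaction energies are differences between the separate, relaxed molecules of the two sides; the two levels differ in how the energy is computed, not in the structures: the geometries are those of B3LYP-D3(BJ)/def2-SVP. For this step the calculation gives a reaction energy of -51.2 kcal/mol at B3LYP-D3(BJ)/def2-SVP and of -47.0 kcal/mol at ωB97M-V/def2-TZVP; the shift is +4.2 kcal/mol. Among the 367 steps counted for this class, the shift has its median at +3.6 kcal/mol; +3.0 kcal/mol to +4.4 kcal/mol holds eight of ten; this step is among those counted and lies inside that span. Given a further step of the class, its reaction energy at B3LYP-D3(BJ)/def2-SVP plus 3.6 kcal/mol stands for the one at ωB97M-V/def2-TZVP, usually to within 0.8 kcal/mol, that span's farthest reach from its median; such a margin covers the move from one level to the other and says nothing of the error left at the second. Worked on this step, -51.2 kcal/mol plus 3.6 kcal/mol makes -47.6 kcal/mol, against -47.0 kcal/mol at ωB97M-V/def2-TZVP, 0.6 kcal/mol away, inside the margin.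

How often such an estimate holds was counted on some computed cases of the class; for further cases it may hold less often.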